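`C=[CH:4][NH:7][CH:9](N)[CH:5]=O`

Let us begin with what sits around the reacting atoms. C9 carries an amino group and N7, and it is also joined to C5. C5 is the carbon of a formyl group. N7 bears one hydrogen and links C9 to C4, and C4 is doubly bonded to a methylene end. On the board we have `C=[CH:4][NH:7][CH:9](N)[CH:5]=O>>[H]/[N:7]=[CH:9]/N.C=[CH:4][CH:5]=O`. Reading across the arrow, C5-C4 forms, C9-C5 breaks and N7-C4 breaks, while C9-N7 rises to a double bond. One molecule goes to two fragments: C9 leaves with N7, and C4 ends up joined to C5. At the transition state the reacting atoms C4, N7, C9 and C5 make a ring of four atoms.

What would one expect from these structures alone? The forecaster judged a synchronous exchange across four centers to be electronically unfavorable. It reasoned that an asynchronous route should look attractive. Loosening C9-C5 should put positive charge on C9 and share it over the two nitrogens. The forecaster mistakenly supposed that the electrons left on C5 would spread onto the carbonyl oxygen, but an acyl anion's lone pair is orthogonal to the carbonyl π bond and is not conjugated with it. The forecaster concluded that C9-C5 should stretch first and that N7-C4 should change only afterwards. The forecaster pictured two stages through one transition state, the stretch of C9-C5 and then the joint making of C5-C4 and loss of N7-C4. That transition state should sit near the middle of the path. The forecaster reasoned that the charges it took to be stabilized would bring down an otherwise very high barrier.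

Now we turn to the calculation: the level is B3LYP-D3(BJ)/def2-SVP in the gas phase and the energies are given in electronic energy, unless something else is named; a barrier is counted from the minimum at the reactant end of the path. Bond orders are Wiberg bond orders in the IAO basis. We walk the path from the reactant end, and the bonds to watch are C5-C4, C9-C5 and N7-C4. 4% into the stretch of the path in which the bonds change, the electronic energy at B3LYP-D3(BJ)/def2-SVP in the gas phase stands at 29.3 kcal/mol above the minimum at the reactant end of the path; C5-C4 is 2.26 Å long (bond order 0.07), C9-C5 is 1.52 Å long (0.94), N7-C4 is 1.55 Å long (0.99).

Where does the transition state lie? The transition state comes at 51% of the stretch of the path in which the bonds change. On the position of the saddle point, the blind forecast that the transition state would be central holds: the three forming and breaking bonds have made 50% of their change in bond order at the transition state, on average: by that measure (under 40% early, over 60% late) it is central; where it lies on the way, in per cent of the stretch, is another measure.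

How high is it? We have a 99.2 kcal/mol barrier in electronic energy above the minimum at the reactant end of the path at ωB97M-V/def2-TZVP//B3LYP-D3(BJ)/def2-SVP in the gas phase. Beside it the calculation sets a 95.5 kcal/mol barrier in electronic energy above the minimum at the reactant end of the path at B3LYP-D3(BJ)/def2-SVP in the gas phase. The blind forecast of 42.0 kcal/mol for the barrier in electronic energy above the minimum at the reactant end of the path at B3LYP-D3(BJ)/def2-SVP in the gas phase came out 53.5 kcal/mol too low.

Do the bonds change together or one after the other? C5-C4 is half changed at 48% of the stretch of the path in which the bonds change; C9-C5 is half changed at 57% of that stretch; N7-C4 is half changed at 45% of that stretch. At the transition state, C5-C4 is further along than C9-C5, and at the transition state, C9-C5 is less advanced than N7-C4. As to the sequence of these bonds, the blind forecast that C9-C5 would change before N7-C4 along the path has the numbers leaning against it: they put N7-C4 ahead, though not by enough on every measure for a firm call. The forecast that the path would run in two stages does not hold: the path has a single stage.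

At the top of the climb we return to the same three bonds, C5-C4, C9-C5 and N7-C4. 51% into the stretch of the path in which the bonds change, the electronic energy at B3LYP-D3(BJ)/def2-SVP in the gas phase stands at 95.5 kcal/mol above the minimum at the reactant end of the path; C5-C4 is 1.78 Å long (bond order 0.61), C9-C5 is 1.71 Å long (0.63), N7-C4 is 1.94 Å long (0.43). At 51% of that stretch the path is not yet at its end: the energy there lies 100.8 kcal/mol above the minimum at the product end of the path. Finally we write down a -5.3 kcal/mol reaction energy in electronic energy between the minima at the two ends of the path at B3LYP-D3(BJ)/def2-SVP in the gas phase.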